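I start with what sits on the atoms that react in `C[N+:7](=[CH2:4])[N-:9]C(=O)C(F)(F)F.c1ccc([C:5]#[CH:8])nc1>>C[N:7]1[CH2:4][C:5](c2ccccn2)=[CH:8][N:9]1C(=O)C(F)(F)F`. On the left, N7 carries a methyl group and is double-bonded to C4, a bare methylene end. N7 is also bonded to N9, and N9 carries the trifluoroacetyl group through its carbonyl carbon. N7 has the formal plus charge and N9 the formal minus. The other molecule, `[CH:8]#[C:5]c1ccccn1`, is a terminal alkyne: C8 carries its hydrogen, and C5 carries the pyridine ring, attached at the ring carbon next to the ring nitrogen.

The step drawn here, read from left to right, is a 1,3-dipolar cycloaddition of an azomethine imine to an alkyne. Two bonds form, C4-C5 and N9-C8. C4-N7 drops to a single bond, and C5-C8, triple on the left, is double on the right. The product, `C[N:7]1[CH2:4][C:5](c2ccccn2)=[CH:8][N:9]1C(=O)C(F)(F)F`, is a five-membered ring of N7, C4, C5, C8 and N9, with the pyridine ring on C5, the methyl group on N7 and the trifluoroacetyl group on N9.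

Anyone planning this reaction wants a barrier, and a barrier always belongs to a level. The saddle point and the minima on both sides were optimised at B3LYP-D3(BJ)/def2-SVP, and each other level is a single point on those geometries. How high is the barrier at each level, and how far apart do the levels put it? Unless the sentence names something else, read every energy as electronic energy at B3LYP-D3(BJ)/def2-SVP in the gas phase and every barrier as measured from the separated molecules.

I want the shifts in front of me ahead of the barriers themselves. For the level on the same basis set, from B3LYP-D3(BJ)/def2-SVP to PBE0-D3(BJ)/def2-SVP//B3LYP-D3(BJ)/def2-SVP the barrier, counted from the separated molecules, falls by 1.2 kcal/mol; both barriers are in electronic energy in the gas phase. For the remaining level, with its own functional and its own basis set, from B3LYP-D3(BJ)/def2-SVP to ωB97X-D/def2-TZVP//B3LYP-D3(BJ)/def2-SVP the barrier, counted from the separated molecules, rises by 7.2 kcal/mol; both barriers are in electronic energy in the gas phase.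

Now the barriers, in that same order. The calculation gives the step a 2.3 kcal/mol barrier above the separated molecules, in electronic energy at B3LYP-D3(BJ)/def2-SVP in the gas phase. Its saddle point then shows a 1.1 kcal/mol barrier above the separated molecules, in electronic energy at PBE0-D3(BJ)/def2-SVP//B3LYP-D3(BJ)/def2-SVP in the gas phase. The same saddle point also carries a 12.6 kcal/mol barrier above the complex of the two partners, in electronic energy at PBE0-D3(BJ)/def2-SVP//B3LYP-D3(BJ)/def2-SVP in the gas phase. Keep basis-set superposition in mind: with a double-zeta basis, partners that sit close use each other's basis functions, so the complex and the saddle point both come out a few kcal/mol too low relative to the separated molecules. And the last of the three levels? There the saddle point comes out with a 9.5 kcal/mol barrier above the separated molecules, in electronic energy at ωB97X-D/def2-TZVP//B3LYP-D3(BJ)/def2-SVP in the gas phase.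

What about the far end of the path, where the product stands? The step carries a reaction energy that comes to -66.1 kcal/mol between the separate, relaxed molecules of the two sides, in electronic energy at B3LYP-D3(BJ)/def2-SVP in the gas phase. Next comes a reaction energy that comes to -75.1 kcal/mol between the separate, relaxed molecules of the two sides, in electronic energy at PBE0-D3(BJ)/def2-SVP//B3LYP-D3(BJ)/def2-SVP in the gas phase. The list closes with a reaction energy that comes to -62.8 kcal/mol between the separate, relaxed molecules of the two sides, in electronic energy at ωB97X-D/def2-TZVP//B3LYP-D3(BJ)/def2-SVP in the gas phase.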